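`Brc1ccc([C:6]([CH:2]=[C:4]=[O:10])=[O:3])cc1.C[CH:7]=[O:1]`

The bonds to be made and broken are read off the labels O3, C7, C4 and O1 in `Brc1ccc([C:6]([CH:2]=[C:4]=[O:10])=[O:3])cc1.C[CH:7]=[O:1]>>C[C@@H:7]1[O:3][C:6](c2ccc(Br)cc2)=[CH:2][C:4](=[O:10])[O:1]1`. The step drawn here, read from left to right, is a [4+2] cycloaddition of an alpha-oxoketene with a carbonyl compound to a 1,3-dioxin-4-one. On the left stand two molecules. One is a ketene: C2, which bears one hydrogen, is doubly bonded to C4, and C4 is doubly bonded to O10. C2 is also singly bonded to C6, a ketone carbon that carries O3 as its carbonyl oxygen and a para-bromophenyl group as its other substituent. The other molecule is acetaldehyde, whose carbonyl carbon C7 bears a methyl group and a hydrogen and is doubly bonded to O1. On the right stands one molecule that contains every atom of the two on the left. It is built on a six-membered ring with two oxygen atoms in the ring. The ring atoms, in order, are C7, O3, C6, C2, C4 and O1. Two bonds are new: O3-C7 joins the ketone oxygen to the aldehyde carbon, and C4-O1 joins the central ketene carbon to the aldehyde oxygen. No pair of atoms bonded on the left is unbonded on the right. C7-O1 drops to a single bond, as do O3-C6 and C2-C4. C6-C2 rises to a double bond. In the product, C4 is a carbonyl carbon with O10 outside the ring, and C7 is a stereocentre, bonded to O3, O1, the methyl group and a hydrogen. The geometries come from B3LYP-D3(BJ)/def2-SVP and stay the same at both levels; by reaction energy is meant the difference between the separate, relaxed molecules of the two sides; electronic energies in the gas phase are used throughout. For this step the calculation gives a reaction energy of -29.5 kcal/mol at B3LYP/def2-SVP and of -34.4 kcal/mol at B3LYP-D3(BJ)/def2-SVP: the reaction energy shifts by -4.9 kcal/mol. Among the 473 steps counted for this class, the median shift is -6.1 kcal/mol and eight of ten fall between -7.6 kcal/mol and -4.3 kcal/mol; this step is among those counted and lies inside that span. With a further step of this class in hand, the class's rule gives its reaction energy at B3LYP-D3(BJ)/def2-SVP as the one at B3LYP/def2-SVP less 6.1 kcal/mol, usually to within 1.8 kcal/mol, as far as that span reaches from the median; the margin is on the shift between the two levels alone, not on how accurate either level is. For this step the rule yields -29.5 kcal/mol less 6.1 kcal/mol, that is -35.6 kcal/mol, against -34.4 kcal/mol at B3LYP-D3(BJ)/def2-SVP, a gap of 1.2 kcal/mol, inside the margin.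

How often such an estimate holds was counted on some computed cases of the class; for further cases it may hold less often.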